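The one bond that has to be made in `CC[C:6]([C:3](=[OH+])[CH:2]=[CH2:7])=[CH2:5]>>CC[C:6]1=[C:3](O)[CH+:2][CH2:7][CH2:5]1` is C7-C5, and no bond has to be broken outright. C7-C2 drops to a single bond and C6-C5 drops to a single bond. All of this happens along one chain of five carbons: C5, C6, C3, C2 and C7. In the reactant `[CH2:7]=[CH:2][C:3](=[OH+])[C:6](=[CH2:5])CC` the middle carbon, C3, belongs to a protonated carbonyl group, and the formal positive charge is drawn on its oxygen. On one side of C3 stands C2, the inner carbon of a vinyl group whose methylene end is C7. On the other side stands C6, which bears the ethyl group and a double bond to the methylene end C5. C7 and C5 are therefore the two ends of the chain, and joining them closes a ring.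

The product `CC[C:6]1=[C:3](O)[CH+:2][CH2:7][CH2:5]1` holds a five-membered carbocycle. Read round the ring, its atoms are C6, C3, C2, C7 and C5, and C5 is bonded back to C6. C7 and C5 are methylene groups in the ring, each still with its two hydrogens, and C2 still has its one hydrogen. The reactant is drawn with three double bonds, two between carbons and one to oxygen. The product is drawn with one double bond, between the carbon with the hydroxyl group and the carbon with the ethyl group. The oxygen is now a neutral hydroxyl group on C3, and the formal positive charge is drawn on C2, next to that double bond. No hydrogen moves and no atom leaves, and both sides carry one positive charge, so the step is the isomerisation of a cation. How high is the barrier to joining C7 and C5?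

Energies are electronic, at B3LYP-D3(BJ)/def2-SVP; the barrier is counted from the minimum at the reactant end of the path; each number in a solvent rests on single points at the gas-phase geometries and is set against the gas phase; 0.5 kcal/mol or less counts as about the same. The calculation finds a barrier of 14.0 kcal/mol in the gas phase for this closure. For acetonitrile, the conductor-like model raises the barrier by 0.2 kcal/mol; SMD lowers it by 0.9 kcal/mol: the first counts as about the same as in the gas phase. For toluene, the conductor-like model raises the barrier by 0.1 kcal/mol; SMD lowers it by 0.8 kcal/mol: the first counts as about the same as in the gas phase. Acetonitrile and toluene leave the barrier about where the other does, 0.1 kcal/mol apart, both in the conductor-like model. By charge is meant the IAO charge. The labelled atoms are the carbons C2, C3, C5, C6 and C7 of the chain, and the bonds that change at them are C7-C5, C7-C2, C6-C5 and C2-C3. Signs aside, the labelled atoms bear about as much charge at the transition state as at the reactant end of the path. Take 100 steps computed alike whose labelled atoms bear about as much charge, signs aside, at the transition state: acetonitrile in the conductor-like model lowers the barrier in 54 of them, leaves it about the same in 33 and raises it in 13; this step is among the 33 with about the same barrier; in SMD acetonitrile lowers this step's barrier.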